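`C/C=C/[CH:4]=[CH:1]\[CH:7]=[C:5](\Cl)[CH3:2]`

A: The bond to break is H2-C2 and the bond to make is H2-C4, in `C/C=C/[CH:4]=[CH:1]\[CH:7]=[C:5](\Cl)[CH3:2]>>C/C=C/[CH2:4]/[CH:1]=[CH:7]\[C:5](Cl)=[CH2:2]`. As drawn, from left to right, this step is a [1,5]-sigmatropic hydrogen shift.

B: Read me the carbon skeleton.

A: C2 is the methyl carbon on C5, and C5 also carries the chlorine, which stays there. C4 carries the propenyl chain. From C2 through C5, C7 and C1 to C4 runs a chain of five carbons, with double bonds drawn at C5-C7 and C1-C4.

B: And on the product side?

A: C2-C5 rises to a double bond, and C7-C1 rises to a double bond. C5-C7 drops to a single bond, and so does C1-C4. C2 becomes a methylene end, and C4 becomes a saturated carbon between two double bonds.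

B: Then what is the height of the saddle point? How far does that number move with the kind of energy, and how far with the level of theory?

A: First the convention: energies are given in electronic energy at ωB97M-V/def2-TZVP//B3LYP-D3(BJ)/def2-SVP in the gas phase, unless something else is named, and a barrier is counted from the reactant at its lowest located minimum. Electronic energy comes first, and the step has a 44.8 kcal/mol barrier in electronic energy above the reactant at its lowest located minimum at ωB97M-V/def2-TZVP//B3LYP-D3(BJ)/def2-SVP in the gas phase.

B: And the next kind?

A: Then the climb comes out as a 41.7 kcal/mol barrier in electronic energy with zero-point energy above the reactant at its lowest located minimum at ωB97M-V/def2-TZVP//B3LYP-D3(BJ)/def2-SVP in the gas phase.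

B: Enthalpy?

A: Here the calculation has a 40.9 kcal/mol barrier in enthalpy above the reactant at its lowest located minimum at ωB97M-V/def2-TZVP//B3LYP-D3(BJ)/def2-SVP in the gas phase.

B: Free energy?

A: The step shows a 42.9 kcal/mol barrier in free energy (harmonic, 1 atm) above the reactant at its lowest located minimum at ωB97M-V/def2-TZVP//B3LYP-D3(BJ)/def2-SVP in the gas phase.

B: What does the treatment of low modes after Grimme do?

A: It places each vibration's entropy between that of a harmonic oscillator and that of a free rotor, and the softer the vibration, the closer to the rotor, while zero-point energy and enthalpy stay harmonic. With it the saddle point stands at a 42.7 kcal/mol barrier in free energy (low modes after Grimme, 1 atm) above the reactant at its lowest located minimum at ωB97M-V/def2-TZVP//B3LYP-D3(BJ)/def2-SVP in the gas phase.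

B: And the standard state?

A: In the harmonic treatment the step has a 42.9 kcal/mol barrier in free energy (harmonic, 1 M) above the reactant at its lowest located minimum at ωB97M-V/def2-TZVP//B3LYP-D3(BJ)/def2-SVP in the gas phase. With the low modes after Grimme the step has a 42.7 kcal/mol barrier in free energy (low modes after Grimme, 1 M) above the reactant at its lowest located minimum at ωB97M-V/def2-TZVP//B3LYP-D3(BJ)/def2-SVP in the gas phase.

B: Now the same structures at other levels.

A: In the calculation, keeping the structures of the saddle point and of the minima on both sides as B3LYP-D3(BJ)/def2-SVP gave them, the barrier in electronic energy above the reactant at its lowest located minimum in the gas phase is 43.1 kcal/mol at B3LYP-D3(BJ)/def2-SVP, 47.1 kcal/mol at B3LYP/6-31G(d), 44.4 kcal/mol at B3LYP-D3(BJ)/def2-TZVP and 44.8 kcal/mol at ωB97M-V/def2-TZVP.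

B: Each against the level of the geometry?

A: Going from B3LYP-D3(BJ)/def2-SVP to B3LYP/6-31G(d)//B3LYP-D3(BJ)/def2-SVP, in electronic energy in the gas phase, raises the barrier, counted from the reactant at its lowest located minimum, by 4.0 kcal/mol. Next, going from B3LYP-D3(BJ)/def2-SVP to B3LYP-D3(BJ)/def2-TZVP//B3LYP-D3(BJ)/def2-SVP, in electronic energy in the gas phase, raises the barrier, counted from the reactant at its lowest located minimum, by 1.3 kcal/mol.

B: Where does the step lead?

A: The step has a 5.2 kcal/mol reaction energy in electronic energy between the minima at the two ends of the path at B3LYP-D3(BJ)/def2-SVP in the gas phase. The step also has a 2.8 kcal/mol reaction energy in electronic energy between the minima at the two ends of the path at ωB97M-V/def2-TZVP//B3LYP-D3(BJ)/def2-SVP in the gas phase.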